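Let us be clear about what the forecaster could see, and what not. It had the two drawn structures, the list of bonds that change, and the questions to answer. It had no number from any calculation. You can put yourself in the same seat: the reactant is `C[C:6](=O)[O+:1]=[C-:3][NH2:9]` and the product is `C[C:6](=O)[C:3](=[O:1])[NH2:9]`.

What do the drawings alone tell you? In the reactant the acetyl carbon C6 is bonded to O1, and O1 is bonded to C3, which also carries the amino nitrogen N9. O1 is drawn with a formal positive charge and C3 with a formal negative one. In the product C6 is bonded to C3, and no formal charge is left. C6-O1 breaks and C6-C3 forms. C6, O1 and C3 are the reacting atoms, and at the transition state they form a ring of three atoms.

How did the forecaster argue from there? The forecaster pictured C3 as a carbene-like centre with nucleophilic character, stabilised by both O1 and N9. It reasoned that C6 would be electrophilic and close at hand, so that the filled orbital on C3 should attack it. The forecaster thought that the charge on O1 and the push from nitrogen would weaken C6-O1. The forecaster judged the product to be enormously more stable than the reactant, and it reasoned that the transition state should therefore be early. At that point the forming bond was expected to be only partly made, and the breaking bond was expected to be stretched but not broken. For the barrier, the forecaster argued that the amino group would raise it by stabilising the reactant. It thought that the polarity match and the intramolecular geometry would keep the height in check.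

The energies at ωB97X-D3/def2-TZVP are electronic energies in the gas phase, each side as the set optimised it: the energies and the saddle point come from the data set of Grambow, Pattanaik and Green, which checked that the motion of the imaginary mode fits the bonds that change and reports no path followed down from the saddle point. Ours, at B3LYP-D3(BJ)/def2-SVP on the set's geometries, are the bond orders (Wiberg, IAO basis), the IAO charges and any energy named at that level. The set lists the step the other way round, so the barrier at the set's level is counted from the set's energies of the saddle point and of the side told here as the reactant.

Now look at the three-membered ring, taking the breaking bond to begin with. The optimised structures have C6-O1 measuring 1.39 Å in the reactant, and beside it stands C6-O1 measuring 1.58 Å at the transition state. For this bond, the forecast of 1.65 Å for C6-O1 was 0.07 Å too long, which counts as a hit.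

What about the new bond? At the saddle point you find C6-C3 measuring 1.76 Å, to be set against C6-C3 measuring 1.55 Å in the product. The blind forecast of 1.95 Å for C6-C3 at the transition state was 0.19 Å too long.

Lengths are one measure; bond orders are another. The saddle point shows a C6-O1 bond order of 0.59 and a C6-C3 bond order of 0.50. On how far each has come: C6-O1 has made 42% of its change in bond order, and C6-C3 has made 56% of its change in bond order. Averaged, the two forming and breaking bonds have made 49% of their change in bond order on average. Where does that put the saddle point? On its position, the blind forecast that the transition state would be early does not hold: the saddle point is central.

The vibrational analysis of this structure has a single imaginary frequency of 445i cm-1.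

Only the energies remain. Between the two sides the calculation finds a -40.6 kcal/mol reaction energy. For the way back there is a 58.6 kcal/mol reverse barrier above the product. And how high is the climb in the direction we are telling? The acyl shift has a barrier above the reactant that comes to 18.0 kcal/mol. As to that height, the blind forecast of 24.0 kcal/mol for the barrier was 6.0 kcal/mol too high.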